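Two bonds have to be made in `Cl[C:9]#[N+:8][O-:6].CC[C:4]#[C:7]C(=O)OC>>CC[c:4]1[c:9](Cl)[n:8][o:6][c:7]1C(=O)OC`: C9-C4 and O6-C7. The step drawn here, read from left to right, is a 1,3-dipolar cycloaddition of a nitrile oxide to an alkyne.

Take the nitrile oxide. Its reacting atoms are the three in the row C9, N8, O6. C9 bears a chlorine atom and is joined to N8 by a triple bond, N8 carries a formal positive charge, and O6 is a terminal oxygen with a formal negative charge. Take the alkyne next. Its triple bond runs between C4 and C7, and the molecule is unsymmetrical about that bond. C4 bears an ethyl group, attached through its methylene carbon. C7 bears a methyl ester group, attached through its carbonyl carbon. None of the five reacting atoms carries a hydrogen.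

The two new bonds fix how the molecules are joined as drawn. C9-C4 forms between the chlorine-bearing carbon and the ethyl-bearing alkyne carbon. O6-C7 forms between the terminal oxygen and the ester-bearing alkyne carbon. Each end of the three-atom row thus takes one alkyne carbon. At the saddle point the reacting atoms form a ring of five atoms.

The pairs already bonded on the left stay bonded on the right. C4-C7 is drawn as a triple bond in the alkyne and as a ring bond in the product. C9-N8 is likewise a triple bond in the nitrile oxide and a ring bond in the product. N8 and O6 stay joined to one another.

The product is an isoxazole, a five-membered ring that reads round as C4, C9, N8, O6, C7 and back to C4, with the nitrogen and the oxygen as neighbours. Three ring atoms carry substituents: chlorine on C9, ethyl on C4 and the methyl ester on C7. N8 and O6 carry none. The chlorine, the ethyl group and the ester group appear unchanged on the right, and the formal charges on N8 and O6 are absent from the drawn product. Every atom of both reactants is found in the one product, and nothing is split off.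

At B3LYP-D3(BJ)/def2-SVP in the gas phase: electronic energies, counted from the complex of the two partners; a bond's progress is the share made of its change in Wiberg bond order between the path's two ends. This step's barrier is 13.2 kcal/mol and its reaction energy -85.3 kcal/mol. The saddle point in numbers: C9-C4 2.25 Å (bond order 0.24) and O6-C7 2.44 Å (bond order 0.15). There the two forming bonds have come 17% of their way on the mean; in its class, 118 steps computed alike, the median is 18% and eight of ten lie between 16% and 20%: this step lies at the lower edge of that span, within a point of its end. Cut in two at their median reaction energy, -76.2 kcal/mol, these steps part so: the more downhill half has its saddle points at a median of 17%, the other half at 19%: in this class the bonds have come less far at the saddle points of the more downhill steps; this step is of the more downhill half. Three classes computed alike, in the order of their median reaction energies, each with that median and with the median of how far the bonds have come at its saddle points: this step's own class, 118 steps: -76.2 kcal/mol, 18%; 37 steps of the kind a transfer of two hydrogens from formic acid to an imine, drawn as one step: -17.3 kcal/mol, 50%; 71 steps of the kind a 1,3-dipolar cycloaddition of nitrous oxide to an alkene: +0.9 kcal/mol, 42%. In this step's class the bonds have come within 2 points of the class's median in eight of ten or more of the steps: so much to allow for on a next step of the class; less far the more downhill that next step is. At the more reliable ωB97M-V/def2-TZVP the median reaction energy for the 1,3-dipolar cycloaddition of nitrous oxide to an alkene would be about -5 kcal/mol in place of +0.9 kcal/mol, so over half of the steps counted for it are downhill, not uphill.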